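`C[CH:4](C)[C:2](O)(O)[C:6](=O)O`

Let us start with what is on the board. C2 carries two hydroxyl groups, and it has two carbon neighbours. On one side sits C6, a carboxyl carbon with its carbonyl oxygen and its own hydroxyl group. On the other side sits C4, which bears two methyl groups and one hydrogen, H4. That hydrogen is the atom we want to follow. Here is the reaction as we draw it: `C[CH:4](C)[C:2](O)(O)[C:6](=O)O>>C[C:4](C)=[C:2](O)O.O=[CH:6]O`.

Reading across the arrow, we can count what has to happen. H4 leaves C4 and ends up on C6, so the C4-H4 bond breaks and the C6-H4 bond forms. The C2-C6 bond breaks as well, and C2-C4 rises to a double bond. Two molecules leave the scheme: an alkene with both hydroxyl groups still on C2, and formic acid, with H4 on the former carboxyl carbon. At the transition state the reacting atoms C4, H4, C6 and C2 form a ring of four atoms.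

Before any numbers, what would one expect from these structures alone? The forecaster reasoned that a four-centre hydrogen migration should be costly. It argued that H4 would have to bridge two carbons pulling apart. The forecaster thought that the hydroxyl groups on C2 should soften that cost only in part. The forecaster reasoned that stretching C2-C6 would generate a stabilised separation of charge. It concluded that C2-C6 should change before C4-H4. H4 would move only once C6 had pulled away and become a good acceptor. The forecaster pictured a path in two stages: stretching and then hydrogen migration through one saddle. The transition state should sit roughly midway, and the forecaster judged it central.

Now we walk along the path, and we need our conventions on the board. The level is B3LYP-D3(BJ)/def2-SVP in the gas phase and the energies are given in electronic energy, unless something else is named; a barrier is counted from the minimum at the reactant end of the path. Charges are IAO charges and bond orders are Wiberg bond orders in the IAO basis.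

There are three bonds to keep an eye on: C6-H4, C4-H4 and C2-C6. Where do they stand on the way up to the saddle? At 24% of the stretch of the path in which the bonds change the electronic energy at B3LYP-D3(BJ)/def2-SVP in the gas phase is 69.7 kcal/mol above the minimum at the reactant end of the path, with C6-H4 at 1.42 Å (bond order 0.30), C4-H4 at 1.35 Å (0.59), C2-C6 at 1.57 Å (0.84).

Next we look at the top. What does the saddle cost? The calculation gives an 82.5 kcal/mol barrier in electronic energy above the minimum at the reactant end of the path at B3LYP-D3(BJ)/def2-SVP in the gas phase. Beside it we write an 85.8 kcal/mol barrier in electronic energy above the minimum at the reactant end of the path at ωB97M-V/def2-TZVP//B3LYP-D3(BJ)/def2-SVP in the gas phase. On the height, the blind forecast of 62.0 kcal/mol for the barrier in electronic energy above the minimum at the reactant end of the path at B3LYP-D3(BJ)/def2-SVP in the gas phase came out 20.5 kcal/mol too low.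

Now the place of the saddle on our axis. The transition state comes at 40% of the stretch of the path in which the bonds change. As for the position, the blind forecast that the transition state would be central holds: judged by how far the bond changes have come, the transition state is central.

What do the bonds look like against one another at this saddle? C4-H4 is further along than C2-C6 at the transition state, and C6-H4 is further along than C2-C6 at the transition state. How do the three bonds space out along the axis? C4-H4 is half changed at 29% of the stretch of the path in which the bonds change; C6-H4 is half changed at 31% of that stretch; C2-C6 is half changed at 60% of that stretch. Along the path C6-H4 changes before C2-C6. Turning to the sequence, the blind forecast that C2-C6 would change before C4-H4 along the path does not hold: along the path C4-H4 changes before C2-C6. The forecast that the path would run in two stages does not hold: along the path the bonds change in one stage.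

Now we step over the saddle to the far side. How much of C2-C6 is left, and where does H4 stand? At 74% of the stretch of the path in which the bonds change the electronic energy at B3LYP-D3(BJ)/def2-SVP in the gas phase is 56.2 kcal/mol above the minimum at the reactant end of the path, with C6-H4 at 1.11 Å (bond order 0.88), C4-H4 at 2.11 Å (0.01), C2-C6 at 1.96 Å (0.30). The point at 74% of that stretch is not the path's end: its energy stands 46.8 kcal/mol above the minimum at the product end of the path. The whole step has a 9.4 kcal/mol reaction energy in electronic energy between the minima at the two ends of the path at B3LYP-D3(BJ)/def2-SVP in the gas phase.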